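The forecaster could see the drawn reaction, `C=C[N:2]=[N+:5]=[N-:1].CCOC(=O)[CH:4]=[C:6](C)C>>C=C[N:2]1[N:5]=[N:1][C@@H:4](C(=O)OCC)[C:6]1(C)C`, along with the bonds that change and what was asked; it could see no number of the calculation. The step drawn here, read from left to right, is a 1,3-dipolar cycloaddition of an azide to an alkene. Partner A is `C=C[N:2]=[N+:5]=[N-:1]`, which bears N1, N2 and N5, and partner B is `CCOC(=O)[CH:4]=[C:6](C)C`, which bears C4 and C6. Reading the azide chain from one end to the other, N2 carries the vinyl group, N5 sits in the middle and N1 is the bare terminal nitrogen. On the other molecule, C4 carries the ester group and one hydrogen, and C6 carries two methyl groups. The new bonds are N2-C6 and N1-C4, so a five-membered ring closes, made of N2, N5, N1, C4 and C6. In the drawn product N2-N5 and C6-C4 each drop to a single bond, and the ester group, the vinyl group and both methyl groups stay where they were.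

What would a chemist make of that with no computer at hand? The forecaster mistook the terminal nitrogen N1 for the better nucleophile of the two ends, which in an azide is the substituted nitrogen. It expected the ester group to make C4 a reasonable acceptor for N1, also a mistake, since the ester makes the far carbon, C6, the electrophilic one. Following from its mistake about the azide, the forecaster wrongly judged the substituted nitrogen N2 to be the weaker nucleophile. The two methyl groups on C6 were thought to donate electrons and to stand in the way of the incoming N2. The forecaster expected these effects to keep N2-C6 long while N1-C4 would already have come in close. In the forecaster's view the two methyl groups would raise the barrier, and the vinyl group should damp the reactivity of the azide. The forecaster expected the transition state to sit in the middle of the path, with both new bonds still long.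

Now the optimised structure. Its saddle point has N2-C6 measuring 2.11 Å at the transition state. The forecast of 2.40 Å for N2-C6 was 0.29 Å too long. At the terminal nitrogen the same structure has N1-C4 measuring 2.17 Å. The forecast of 2.12 Å for N1-C4 was 0.05 Å too short, which counts as a hit. N2-C6 at the transition state, 2.11 Å, is shorter than N1-C4, 2.17 Å. The closed ring has N2-C6 measuring 1.48 Å at the product end of the path and N1-C4 measuring 1.48 Å.

Two further measures come next, and the charges are IAO charges and the bond orders are of Wiberg's kind, in the IAO basis, at B3LYP-D3(BJ)/def2-SVP. At the saddle point the new bonds carry an N2-C6 bond order of 0.33 at the transition state and an N1-C4 bond order of 0.35. The azide chain shows an N2-N5 bond order of 1.37 and an N5-N1 bond order of 2.10. The carbon pair of partner B shows a C6-C4 bond order of 1.41. Along the path the bonds change in one stage, and along the path N1-C4 and N2-C6 change together. The calculation assigns the step a synchronicity of 0.99 at the transition state. N2-C6 and N1-C4 are about equally far along at the transition state. N2-C6 has made 36% of its change in bond order at the transition state, and N1-C4 has made 35% of its change in bond order. On average the two forming bonds stand at 35% of their change in bond order. The blind forecast that the transition state would be central does not hold: this is an early transition state. On the charge between the partners, partner A has taken up 0.06 e of charge at the transition state, and partner B has given up 0.06 e of charge at the transition state.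

That leaves the energy of the step. Unless something else is named, barriers are counted from the complex of the two partners and given in electronic energy, in the gas phase, at ωB97M-V/def2-TZVP//B3LYP-D3(BJ)/def2-SVP. One way into the barrier is to split it into what each partner pays to reach its transition-state shape and what the two partners get back from each other. The 21.7 kcal/mol of electronic energy to distort partner A, the 9.5 kcal/mol of electronic energy to distort partner B and the electronic interaction energy of -18.0 kcal/mol between them add up to the barrier of 13.2 kcal/mol in electronic energy above the separated molecules at B3LYP-D3(BJ)/def2-SVP in the gas phase. The electronic distortion energy of partner B at B3LYP-D3(BJ)/def2-SVP in the gas phase, 9.5 kcal/mol, is smaller than that of partner A, 21.7 kcal/mol. Over the whole step the calculation arrives at a -20.7 kcal/mol reaction energy in electronic energy between the minima at the two ends of the path at ωB97M-V/def2-TZVP//B3LYP-D3(BJ)/def2-SVP in the gas phase. From the complex the climb to the transition state comes out as a 24.2 kcal/mol barrier in electronic energy above the complex of the two partners at ωB97M-V/def2-TZVP//B3LYP-D3(BJ)/def2-SVP in the gas phase. The blind forecast of 25.0 kcal/mol for the barrier in electronic energy above the complex of the two partners at ωB97M-V/def2-TZVP//B3LYP-D3(BJ)/def2-SVP in the gas phase was 0.8 kcal/mol too high, which counts as a hit.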